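`Fc1c(F)c(F)c([CH2:1][C:5][Cl:7])c(F)c1F`

Which bonds change when this carbene reacts, and how high is the barrier of the step? Two carbons carry the reaction, and each has its own set of neighbours. As drawn, C5 holds two groups, the chlorine Cl7 and the neighbouring carbon C1, and it bears no hydrogen. C1 is a methylene carbon: it holds C5, two hydrogens, one of them H1, and a benzene ring. That ring carries fluorine at all five of its remaining positions, so both ring carbons next to the point of attachment bear fluorine and the ring has no hydrogen left. The ring stands on C1 and the chlorine on C5, so each reacting carbon carries one group besides hydrogen and the other carbon. The step is `Fc1c(F)c(F)c([CH2:1][C:5][Cl:7])c(F)c1F>>Fc1c(F)c(F)c(/[CH:1]=[CH:5]\[Cl:7])c(F)c1F`. As drawn, from left to right, this step is a 1,2-shift of hydrogen in a singlet carbene. H1 is the atom that changes place: C1-H1 breaks and H1-C5 forms in the same step. C1-C5 rises to a double bond. The six ring carbons and the five fluorines are drawn alike on both sides. The product is a chloroalkene in which C1 bears the ring and one hydrogen, C5 bears Cl7 and the former H1, and the ring and Cl7 are drawn on the same side of the new double bond. Electronic energies in the gas phase, barriers from the reactant at its lowest located minimum; both levels on geometries from B3LYP-D3(BJ)/def2-SVP. At B3LYP-D3(BJ)/def2-SVP this step's barrier is 12.7 kcal/mol, at B3LYP-D3(BJ)/def2-TZVP 13.8 kcal/mol: a move by +1.1 kcal/mol. For that change the class's median is +1.0 kcal/mol over 117 steps computed alike; eight of ten lie between +0.3 kcal/mol and +1.8 kcal/mol; this step lies inside that span. The barrier at B3LYP-D3(BJ)/def2-SVP with the class's median added came within 0.8 kcal/mol of the barrier at B3LYP-D3(BJ)/def2-TZVP in eight of ten or more of these steps: allow for as much on a next step of the class. For this step the sum is 13.7 kcal/mol and the barrier at B3LYP-D3(BJ)/def2-TZVP 13.8 kcal/mol: 0.1 kcal/mol apart, within the allowance; taken as it is, the barrier at B3LYP-D3(BJ)/def2-SVP misses that at B3LYP-D3(BJ)/def2-TZVP by 1.1 kcal/mol; this step is itself among the 117 steps counted.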